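Let us start with what the two paths share. Both begin from the same two molecules, `N#C[C:1]#[N+:7][O-:8]` and `O=C1CCC[CH:2]=[C:3]1Cl`. The first carries a cyano group on C1, then N7 with a formal positive charge and O8 with a formal negative charge. The second is a six-membered ring with a keto group; its ring double bond runs between C2, which bears a hydrogen, and C3, which bears the chlorine and is joined to the carbonyl carbon. In both paths two bonds form, one from C1 and one from O8, and the reacting atoms form a ring of five atoms at the transition state. In both, the triple bond C1-N7 drops to a double bond and the double bond between C2 and C3 drops to a single bond.

Where is the fork, then? It lies in which end meets which. On path 2, C1-C3 forms and O8-C2 forms, giving `N#C[C:1]1=[N:7][O:8][C@H:2]2CCCC(=O)[C@@:3]12Cl`, where the chlorine-bearing carbon holds the new carbon-carbon bond. On path 1, C1-C2 forms and O8-C3 forms, giving `N#CC1=NO[C@]2(Cl)C(=O)CCC[C@H]12`, where chlorine and oxygen share one carbon. You can now put the open questions. How far has each new bond come at its saddle point? How is the charge spread there? How high is each barrier?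

A word on the measures: the bond orders are of Wiberg's kind, in the IAO basis and the charges are IAO charges, at B3LYP-D3(BJ)/def2-SVP. Take path 2 to begin with: C1-C3 has made 29% of its change in bond order at the transition state of path 2, and O8-C2 has made 28% of its change in bond order. Set side by side, at the transition state of path 2, C1-C3 and O8-C2 are about equally far along. Now turn to path 1: C1-C2 has made 33% of its change in bond order at the transition state of path 1, and O8-C3 has made 16% of its change in bond order. Here C1-C2 is further along than O8-C3 at the transition state of path 1. As for the place of the saddle points along the way, the transition state is early in both paths.

Now the energies, and you need the convention for them: energies are given in electronic energy at ωB97M-V/def2-TZVP//B3LYP-D3(BJ)/def2-SVP in the gas phase, unless something else is named, and a barrier is counted from the separated molecules. How high are the barriers? The calculation finds that the barrier in electronic energy above the separated molecules at ωB97M-V/def2-TZVP//B3LYP-D3(BJ)/def2-SVP in the gas phase on path 2, 14.1 kcal/mol, and that on path 1, 13.2 kcal/mol, are about the same. For the gap, the barrier in electronic energy above the separated molecules at ωB97M-V/def2-TZVP//B3LYP-D3(BJ)/def2-SVP in the gas phase of path 1 and that of path 2 lie 0.9 kcal/mol apart, which counts as about the same. The verdict is that path 1 and path 2 lie too close to name a winner.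

What sets the two transition states apart besides the bonds? Look at the charges on the atoms that come from the first molecule. At the carbon end, the charge on C1 at the transition state of path 2, 0.01 e, is more positive than that at the transition state of path 1, -0.02 e. At the oxygen end, the charge on O8 at the transition state of path 2, -0.27 e, and that at the transition state of path 1, -0.25 e, are about the same. What about the two ring carbons? Path 2 shows -0.08 e on C3 at the transition state of path 2 and -0.06 e on C2. Path 1 shows -0.12 e on C2 at the transition state of path 1 and -0.04 e on C3.

And the products? In the computed energies, the reaction energy in electronic energy between the separate, relaxed molecules of the two sides at ωB97M-V/def2-TZVP//B3LYP-D3(BJ)/def2-SVP in the gas phase on path 2, -45.3 kcal/mol, is higher than that on path 1, -47.2 kcal/mol. One thing remains for you to see, the barriers at the level of the geometries themselves: the barrier in electronic energy above the separated molecules at B3LYP-D3(BJ)/def2-SVP in the gas phase on path 1, 9.0 kcal/mol, is lower than that on path 2, 10.7 kcal/mol.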